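Four reactions of one azide make up this case, and much of what they share can be read off the drawn structures. In the 4-pyridyl member, `COC(=O)C[N:5]=[N+:8]=[N-:4].c1cc([C:3]#[CH:9])ccn1>>COC(=O)C[n:5]1[n:8][n:4][c:3](-c2ccncc2)[cH:9]1`, the azide `COC(=O)C[N:5]=[N+:8]=[N-:4]` meets the alkyne `[CH:9]#[C:3]c1ccncc1`. On the azide, N5 carries a methylene group, and that methylene carries the methyl ester group; N8 is the middle nitrogen of the chain and N4 is its free end. On the alkyne, C9 carries a hydrogen and C3 carries a ring. Two bonds form, N5-C9 and N4-C3, and the five atoms N5, N8, N4, C3 and C9 make up the triazole ring of the product `COC(=O)Cn1cc(-c2ccncc2)nn1`. No bond is drawn as breaking. All four members are drawn with this same connection: the nitrogen bearing the ester side is joined to the carbon bearing the hydrogen, and the carbon bearing the ring is joined to the free end of the azide.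

The azide is identical throughout, and so is the hydrogen on C9. What varies is the group on C3, which stands directly on a reacting atom. In the 4-pyridyl member that group is a six-membered ring with one nitrogen, and this nitrogen stands opposite the ring carbon attached to C3. The other three groups are five-membered rings, as the alkynes show: oxazol-2-yl in `C#Cc1ncco1`, 3-furyl in `C#Cc1ccoc1` and 2-furyl in `C#Cc1ccco1`. The oxazol-2-yl ring holds an oxygen and a nitrogen, and each furyl ring holds one oxygen.

The drawings sort the members in two ways. By ring size, the 4-pyridyl member stands apart from the three others. By the neighbours of the ring carbon attached to C3, the grouping changes. In the 2-furyl member that carbon is bound to the ring oxygen, and in the oxazol-2-yl member it is bound to the ring oxygen and the ring nitrogen. In the 3-furyl and 4-pyridyl members it has two ring carbons as neighbours.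

Several questions stay open at this point. How high is the barrier with each ring on C3? Which other quantity changes from member to member along with that barrier? How long are the two new bonds at the transition state, and how evenly do they form?

The energies need a convention: the setting, unless another is named: electronic energy, ωB97M-V/def2-TZVP//B3LYP-D3(BJ)/def2-SVP, the gas phase, with a barrier measured from the separated molecules. Take the two members with a ring nitrogen and a carbon-bound attachment in common view, the 4-pyridyl and oxazol-2-yl members: the barrier in electronic energy above the separated molecules at ωB97M-V/def2-TZVP//B3LYP-D3(BJ)/def2-SVP in the gas phase for the 4-pyridyl member, 19.3 kcal/mol, and that for the oxazol-2-yl member, 19.3 kcal/mol, are about the same. The two furyl members differ in the position of the ring oxygen relative to the attachment: the barrier in electronic energy above the separated molecules at ωB97M-V/def2-TZVP//B3LYP-D3(BJ)/def2-SVP in the gas phase for the 2-furyl member, 18.3 kcal/mol, is lower than that for the 3-furyl member, 19.5 kcal/mol. Over the whole set, the calculation finds a range of 1.2 kcal/mol between the lowest and the highest value of the barrier in electronic energy above the separated molecules at ωB97M-V/def2-TZVP//B3LYP-D3(BJ)/def2-SVP in the gas phase in the series. Beside it stands a range of 1.2 kcal/mol between the lowest and the highest value of the barrier in electronic energy above the separated molecules at B3LYP-D3(BJ)/def2-SVP in the gas phase in the series.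

One quantity to set beside these barriers is the reaction energy. Each reaction turns an azide and an alkyne into a triazole bearing the same ring that the alkyne carried. What does each reaction release? In the calculation, in rising order of the reaction energy in electronic energy between the separate, relaxed molecules of the two sides at ωB97M-V/def2-TZVP//B3LYP-D3(BJ)/def2-SVP in the gas phase: the oxazol-2-yl member, -78.0 kcal/mol; the 2-furyl member, -76.2 kcal/mol, and the 4-pyridyl member, -76.0 kcal/mol, about the same; the 3-furyl member, -74.5 kcal/mol.

Next comes the geometry of the transition state, one bond at a time. How long is N5-C9 in each member? The optimised structures place them in rising order of the length of N5-C9 at the transition state: the oxazol-2-yl member, 2.04 Å; the 4-pyridyl member, 2.11 Å; the 2-furyl member, 2.15 Å, and the 3-furyl member, 2.15 Å, about the same. The bond to the ring-bearing carbon stands beside it, and here the computed structures have N4-C3 at 2.30 Å at the transition state of the oxazol-2-yl member and N4-C3 at 2.28 Å at the transition state of the 4-pyridyl member. The furyl pair shows N4-C3 at 2.27 Å at the transition state of the 2-furyl member and N4-C3 at 2.25 Å at the transition state of the 3-furyl member.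

Lengths alone leave open how far each bond has come, and that question needs a definition: the bond orders are of Wiberg's kind, in the IAO basis and the charges are IAO charges, at B3LYP-D3(BJ)/def2-SVP. On position along the path, the transition state is early in all four members. For the furyl pair, on average the two forming bonds stand at 21% of their change in bond order at the transition state of the 2-furyl member, and on average the two forming bonds stand at 22% of their change in bond order at the transition state of the 3-furyl member. For the two members with a ring nitrogen, on average the two forming bonds stand at 24% of their change in bond order at the transition state of the oxazol-2-yl member, and on average the two forming bonds stand at 22% of their change in bond order at the transition state of the 4-pyridyl member.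

How evenly do the two bonds form? The calculation assigns a synchronicity of 0.82 at the transition state of the oxazol-2-yl member and a synchronicity of 0.89 at the transition state of the 4-pyridyl member. For the furyl rings it assigns a synchronicity of 0.93 at the transition state of the 2-furyl member and a synchronicity of 0.95 at the transition state of the 3-furyl member. Bond by bond, at the transition state of the 2-furyl member, N5-C9 and N4-C3 are about equally far along, and at the transition state of the 3-furyl member, N5-C9 and N4-C3 are about equally far along. The pyridine ring gives the same picture, in that N5-C9 and N4-C3 are about equally far along at the transition state of the 4-pyridyl member.

Charges on the two alkyne carbons remain to be compared, since these are the atoms closest to the varied ring. On the carbon bearing the hydrogen, the calculation has them in rising order of the charge on C9 at the transition state: the 3-furyl member, -0.20 e, and the 2-furyl member, -0.18 e, and the 4-pyridyl member, -0.18 e, about the same; the oxazol-2-yl member, -0.15 e. The carbon bearing the ring carries -0.07 e on C3 at the transition state of the oxazol-2-yl member and -0.06 e on C3 at the transition state of the 2-furyl member. For the two members whose attachment carbon has two ring carbons as neighbours, the charges are -0.05 e on C3 at the transition state of the 3-furyl member and -0.05 e on C3 at the transition state of the 4-pyridyl member.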